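Let us put the step on the board: `Fc1cccc([C:6]#[N+:2][S-:1])c1.CC(C)(C)[C:5]#[CH:7]>>CC(C)(C)[c:5]1[s:1][n:2][c:6](-c2cccc(F)c2)[cH:7]1`. On the left, C6 carries the fluorinated aryl ring, with the fluorine meta to C6. N2 bears the formal positive charge and S1 the formal negative charge. In the partner, C5 carries the tert-butyl group and C7 carries a hydrogen. C6-C7 and S1-C5 are the new bonds. The product holds a five-membered ring.

The step drawn here, read from left to right, is a 1,3-dipolar cycloaddition of a nitrile sulfide to an alkyne.

So how high is the barrier of this step? That question hides two others. Which kind of energy do we quote, and from which starting point do we count? We need a convention before we write anything down: barriers are counted from the separated molecules; unless something else is named they are given in electronic energy, in the gas phase, at ωB97M-V/def2-TZVP//B3LYP-D3(BJ)/def2-SVP. On that footing, the saddle point carries an 11.0 kcal/mol barrier in electronic energy above the separated molecules at ωB97M-V/def2-TZVP//B3LYP-D3(BJ)/def2-SVP in the gas phase.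

Now we walk along the kinds of energy, with the saddle point unchanged. The zero-point term comes in at the next stop, which gives an 11.4 kcal/mol barrier in electronic energy with zero-point energy above the separated molecules at ωB97M-V/def2-TZVP//B3LYP-D3(BJ)/def2-SVP in the gas phase. Next along the line stands an 11.3 kcal/mol barrier in enthalpy above the separated molecules at ωB97M-V/def2-TZVP//B3LYP-D3(BJ)/def2-SVP in the gas phase. The free energy comes out as a 23.1 kcal/mol barrier in free energy (harmonic, 1 atm) above the separated molecules at ωB97M-V/def2-TZVP//B3LYP-D3(BJ)/def2-SVP in the gas phase. The other treatment of the low modes yields a 24.3 kcal/mol barrier in free energy (low modes after Grimme, 1 atm) above the separated molecules at ωB97M-V/def2-TZVP//B3LYP-D3(BJ)/def2-SVP in the gas phase.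

The standard state of a free energy for dissolved species is the reference concentration at which each species is counted. Switching the reference gives a 21.2 kcal/mol barrier in free energy (harmonic, 1 M) above the separated molecules at ωB97M-V/def2-TZVP//B3LYP-D3(BJ)/def2-SVP in the gas phase. With the other treatment of the low modes, we write a 22.4 kcal/mol barrier in free energy (low modes after Grimme, 1 M) above the separated molecules at ωB97M-V/def2-TZVP//B3LYP-D3(BJ)/def2-SVP in the gas phase.

What about the starting point? The two partners can also begin as the complex that they form, and that minimum is a zero of its own. From there the calculation finds a 17.0 kcal/mol barrier in electronic energy above the complex of the two partners at ωB97M-V/def2-TZVP//B3LYP-D3(BJ)/def2-SVP in the gas phase. The same zero in free energy carries an 18.8 kcal/mol barrier in free energy (harmonic, 1 M) above the complex of the two partners at ωB97M-V/def2-TZVP//B3LYP-D3(BJ)/def2-SVP in the gas phase. How far apart do the two zeros lie? Counted from the complex of the two partners the barrier in electronic energy at B3LYP-D3(BJ)/def2-SVP in the gas phase is 7.7 kcal/mol higher than counted from the separated molecules. One caution: in a basis of this size each partner borrows the other's basis functions once the two are close, which lowers the complex and the transition state by a few kcal/mol against the separated molecules (basis-set superposition).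

And where does the step lead? The path has a reaction energy of -74.0 kcal/mol in electronic energy between the minima at the two ends of the path at B3LYP-D3(BJ)/def2-SVP in the gas phase. It also has a reaction energy of -81.5 kcal/mol in electronic energy between the minima at the two ends of the path at ωB97M-V/def2-TZVP//B3LYP-D3(BJ)/def2-SVP in the gas phase.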